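In `C/[C:5]([CH3:7])=[S+:3]/[C-:9]1CCC1>>C[C:5](=[CH2:7])[S:3][CH:9]1CCC1` two bonds are at stake: H7-C9 forms and H7-C7 breaks. The drawing places S3 between C5 and C9, with a formal positive charge on S3 and a formal negative charge on C9. C5 carries two methyl groups, and C7 belongs to one of them; C9 is a member of a four-membered carbon ring. The chain from C7 to C9 runs through C5 and S3, four heavy atoms in all, and H7 passes from one end of it to the other. In the product C7-C5 rises to a double bond, leaving a methylene end on C5, the double bond to sulfur has become a single bond, and both formal charges are gone.

As drawn, from left to right, this step is a 1,4-shift of a hydrogen in a thiocarbonyl ylide, from an alkyl group on one ylide carbon to the other ylide carbon, giving a vinyl sulfide. This is one of two possible 1,4-hydrogen shifts of this thiocarbonyl ylide, and the other was not computed.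

The saddle point and the minima on both sides were optimised at B3LYP-D3(BJ)/def2-SVP in the gas phase; every other level discussed here is a single point on those geometries. How high is the barrier, and by how much does that figure differ from level to level? What reaction energy goes with it at each level?

Barriers are counted from the reactant at its lowest located minimum; unless something else is named they are given in electronic energy, in the gas phase, at B3LYP-D3(BJ)/def2-SVP. For the passage of H7 from C7 to C9 the calculation finds a barrier in electronic energy above the reactant at its lowest located minimum at B3LYP-D3(BJ)/def2-SVP in the gas phase that comes to 13.9 kcal/mol. The first single point on these structures yields a barrier in electronic energy above the reactant at its lowest located minimum at M06-2X/6-31G(d)//B3LYP-D3(BJ)/def2-SVP in the gas phase that comes to 13.2 kcal/mol. The next single point brings a barrier in electronic energy above the reactant at its lowest located minimum at M06-2X/def2-TZVP//B3LYP-D3(BJ)/def2-SVP in the gas phase that comes to 17.2 kcal/mol. The third single point, under another functional, returns a barrier in electronic energy above the reactant at its lowest located minimum at ωB97X-D/6-311+G(d,p)//B3LYP-D3(BJ)/def2-SVP in the gas phase that comes to 12.9 kcal/mol.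

Now the two ends of the step, `CC(C)=[S+][C-]1CCC1` and `C=C(C)SC1CCC1`. The minima as optimised carry a reaction energy in electronic energy between the separate, relaxed molecules of the two sides at B3LYP-D3(BJ)/def2-SVP in the gas phase that comes to -39.0 kcal/mol. Single points on those minima give a reaction energy in electronic energy between the separate, relaxed molecules of the two sides at M06-2X/6-31G(d)//B3LYP-D3(BJ)/def2-SVP in the gas phase that comes to -46.4 kcal/mol and a reaction energy in electronic energy between the separate, relaxed molecules of the two sides at M06-2X/def2-TZVP//B3LYP-D3(BJ)/def2-SVP in the gas phase that comes to -41.4 kcal/mol. The remaining single point returns a reaction energy in electronic energy between the separate, relaxed molecules of the two sides at ωB97X-D/6-311+G(d,p)//B3LYP-D3(BJ)/def2-SVP in the gas phase that comes to -45.4 kcal/mol.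

What remains is the difference between levels for the barrier, counted against the geometry's own level and taken in the same order. Going from B3LYP-D3(BJ)/def2-SVP to M06-2X/6-31G(d)//B3LYP-D3(BJ)/def2-SVP, in electronic energy in the gas phase, moves the barrier, counted from the reactant at its lowest located minimum, by 0.7 kcal/mol, which counts as about the same. Going from B3LYP-D3(BJ)/def2-SVP to M06-2X/def2-TZVP//B3LYP-D3(BJ)/def2-SVP, in electronic energy in the gas phase, raises the barrier, counted from the reactant at its lowest located minimum, by 3.3 kcal/mol.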